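`Br[C:2]#[N+:3][O-:4].O=C[C:1](F)=[CH2:9]`

Two new bonds have to be made here, C2-C1 and O4-C9, and no bond of the drawing is cut outright. One partner is `Br[C:2]#[N+:3][O-:4]`, a chain of three atoms, C2, N3 and O4, with bromine on C2, a formal positive charge on N3 and a formal negative charge on O4. The other is `O=C[C:1](F)=[CH2:9]`, an alkene whose carbon C1 carries both the fluorine and the aldehyde group, while C9 is a plain methylene end. The product is `O=C[C@:1]1(F)[C:2](Br)=[N:3][O:4][CH2:9]1`. Its ring has five members: C1, C2, N3, O4 and C9.

Reading the drawings side by side gives the bookkeeping. C2-C1 forms and joins the bromine-bearing carbon to the fluorine-bearing carbon. O4-C9 forms and ties the oxygen end to the methylene end. The triple bond C2-N3 becomes a double bond in the ring. C1-C9 drops to a single bond. The formal charges on N3 and O4 are gone in the product, and C1 ends up with four different neighbours.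

That leaves the questions a drawing cannot settle. Where on the path does the transition state lie? How long are the two new bonds there? Do the carbon-carbon bond and the oxygen-carbon bond close as a pair, or does one of them go before the other? How high is the barrier, and what does a second level of theory say about it?

Two conventions are needed for the walk along the path. Throughout, by bond order is meant the Wiberg bond order in the IAO basis. Also, energies are given in electronic energy at B3LYP-D3(BJ)/def2-SVP in the gas phase, unless something else is named, and a barrier is counted from the complex of the two partners.

The place to stop on the way from the reactant end is the top of the energy profile, where the five reacting atoms make up a ring and the alkene partner is s-cis. What matters there is the pair of gaps still open between the two partners, one at each end of the three-atom chain. In the computed path, at 35% of the stretch of the path in which the bonds change the electronic energy at B3LYP-D3(BJ)/def2-SVP in the gas phase is 13.2 kcal/mol above the complex of the two partners, with C2-C1 at 2.28 Å (bond order 0.25), O4-C9 at 2.19 Å (0.28). That point is the saddle point itself: the transition state lies at 35% of the stretch of the path in which the bonds change.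

The height of that point is the barrier of the reaction. The geometry's own level gives a barrier of 13.2 kcal/mol in electronic energy above the complex of the two partners at B3LYP-D3(BJ)/def2-SVP in the gas phase. A single-point energy on the same structures yields a barrier of 15.7 kcal/mol in electronic energy above the complex of the two partners at ωB97M-V/def2-TZVP//B3LYP-D3(BJ)/def2-SVP in the gas phase.

Now to the product end of the stretch. The things to look at there are the same two contacts, which by then belong to the ring, and the energy relative to the starting complex. Close to the end, at 99% of the stretch of the path in which the bonds change the electronic energy at B3LYP-D3(BJ)/def2-SVP in the gas phase is 30.9 kcal/mol below the complex of the two partners, with C2-C1 at 1.62 Å (bond order 0.90), O4-C9 at 1.55 Å (0.88).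

One question is still open, the order in which the two new bonds close. It is answered by following both bond orders over the whole stretch: along the path O4-C9 and C2-C1 change together.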